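The bonds to make and break in `C[Si:8](C)(c1ccc(Br)cc1)[CH2:2][C:3]#[N:5]>>C[Si:8](C)(c1ccc(Br)cc1)[N:5]=[C:3]=[CH2:2]` are Si8-N5, which forms, and Si8-C2, which breaks. The step drawn here, read from left to right, is a 1,3 shift of silicon from carbon to nitrogen in alpha-silyl nitriles. Read the drawing the way a bench chemist reads it: silicon keeps its two methyl groups and its bromophenyl ring, and it changes partner, from the methylene carbon C2 to the nitrogen N5 of the cyano group. The chain between them has to change as well. C2-C3 rises to a double bond. C3-N5 starts as the triple bond of the cyano group and ends as a double bond, so C3 carries two double bonds in the product.

Anyone planning around this step has three questions. How high is the saddle point? What separates the two ends? How much does each figure differ from one level of theory to another? The saddle point and the minima on both sides were optimised at B3LYP-D3(BJ)/def2-SVP, and each other level here is a single point on those structures. For the energies, unless something else is named, an energy here is an electronic energy at B3LYP-D3(BJ)/def2-SVP in the gas phase and a barrier is counted from the reactant at its lowest located minimum.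

On those terms, the step has to pass a barrier of 54.8 kcal/mol in electronic energy above the reactant at its lowest located minimum at B3LYP-D3(BJ)/def2-SVP in the gas phase. Between its two ends lies a reaction energy of 7.7 kcal/mol in electronic energy between the reactant and the product, each at its lowest located minimum at B3LYP-D3(BJ)/def2-SVP in the gas phase.

Now take the first single point, at M06-2X/def2-TZVP. For the silicon shift from C2 to N5, this calculation gives a barrier of 51.7 kcal/mol in electronic energy above the reactant at its lowest located minimum at M06-2X/def2-TZVP//B3LYP-D3(BJ)/def2-SVP in the gas phase. The two ends are separated by a reaction energy of 7.9 kcal/mol in electronic energy between the reactant and the product, each at its lowest located minimum at M06-2X/def2-TZVP//B3LYP-D3(BJ)/def2-SVP in the gas phase. Set against the geometry's own level, from B3LYP-D3(BJ)/def2-SVP to M06-2X/def2-TZVP//B3LYP-D3(BJ)/def2-SVP the barrier, counted from the reactant at its lowest located minimum, falls by 3.1 kcal/mol; both barriers are in electronic energy in the gas phase.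

The second single point uses ωB97X-D/def2-SVP, on the very same saddle point and minima. Here the step has a barrier of 58.0 kcal/mol in electronic energy above the reactant at its lowest located minimum at ωB97X-D/def2-SVP//B3LYP-D3(BJ)/def2-SVP in the gas phase. Its two ends are separated by a reaction energy of 10.4 kcal/mol in electronic energy between the reactant and the product, each at its lowest located minimum at ωB97X-D/def2-SVP//B3LYP-D3(BJ)/def2-SVP in the gas phase. Set against the geometry's own level once again, from B3LYP-D3(BJ)/def2-SVP to ωB97X-D/def2-SVP//B3LYP-D3(BJ)/def2-SVP the barrier, counted from the reactant at its lowest located minimum, rises by 3.2 kcal/mol; both barriers are in electronic energy in the gas phase.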